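In `O=[c:8]1[o:6][n:9][c:2]([CH2:4]CC2CCC2)[o:1]1>>O=[C:8]=[O:6].C1CC(C[CH2:4][N:9]=[C:2]=[O:1])C1` one bond has to be made, C4-N9, and three have to be broken: C4-C2, N9-O6 and C8-O1. The starting molecule has a five-membered ring made of two carbons, two oxygens and one nitrogen, and one of the ring carbons carries a carbonyl oxygen outside the ring. That carbon is C8, and its neighbours in the ring are O6 and O1. N9 sits between O6 and C2, and C2 closes the ring to O1, with a double bond to N9 as drawn. C2 carries the side chain, which starts at the methylene C4. From C4 the chain runs through a second methylene to a cyclobutyl group. The ring comes apart into two molecules. One is carbon dioxide, made of C8, its carbonyl oxygen and O6, and O6-C8 rises to a double bond. The other is an open chain in which C4 now bears N9 in place of C2. This chain ends in N9, C2 and O1 in a row, C2 now bears only N9 and O1, and C2-O1 rises to a double bond.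

49 reactions that we have computed ourselves make up a card (the numbers of one class's reactions, counted together) of this reaction's class: each is, as drawn, a loss of carbon dioxide from a dioxazolone to an isocyanate (the Lossen type); without exception they start from a 1,4,2-dioxazol-5-one whose position 3 is bound to a CH2 group. Measured from the minimum at the reactant end of the path, every barrier here is an electronic energy at ωB97M-V/def2-TZVP//B3LYP-D3(BJ)/def2-SVP in the gas phase. Eight of ten barriers of the card lie between 41.4 kcal/mol and 42.7 kcal/mol; the median is 41.9 kcal/mol. On its own members, one left out at a time, the card's estimate errs by 0.4 kcal/mol on the mean and stays within two kcal/mol for 100% of them. The estimate for this reaction is 41.9 kcal/mol: the median of the members beside it. Calculated, this reaction's barrier is 42.1 kcal/mol. Against the card's middle eight tenths this barrier lies inside the span. The estimate came out 0.2 kcal/mol too low, a miss smaller than the card's mean error of 0.4 kcal/mol. At the saddle point, for C4-N9 eight of ten of the card's reactions have 2.20 Å to 2.24 Å, the card estimates 2.21 Å, and the calculation gives 2.20 Å; for C4-C2 eight of ten of the card's reactions have 1.56 Å to 1.58 Å, the card estimates 1.57 Å, and the calculation gives 1.57 Å; for N9-O6 eight of ten of the card's reactions have 1.91 Å to 1.94 Å, the card estimates 1.93 Å, and the calculation gives 1.94 Å; for C8-O1 eight of ten of the card's reactions have 2.15 Å to 2.24 Å, the card estimates 2.19 Å, and the calculation gives 2.19 Å.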